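The question is how high the barrier of the step `CCC[Si:7](C)(C)[N:2](C)[C:1](C)=[O:8]>>CCC[Si:7](C)(C)[O:8]/[C:1](C)=[N:2]/C` stands, and from where that height is counted.

Si7 carries a propyl group and two methyl groups, and it is bonded to N2. N2 carries a methyl group and is also bonded to C1, which carries a methyl group of its own and is double-bonded to O8. On the right of the arrow, O8 bears the silyl group and N2 keeps its methyl group. Comparing the two sides, Si7-O8 forms and Si7-N2 breaks. N2-C1 rises to a double bond, and C1-O8 drops to a single bond. The step drawn here, read from left to right, is a 1,3-shift of a silyl group from nitrogen to oxygen.

The forecaster pictured silicon bonded to nitrogen and oxygen at once. It reasoned that silicon should accept a second heteroatom readily. The forecaster expected the amide oxygen to be well placed for this. It judged that the barrier should therefore be lower than a bond-breaking step would suggest. For the balance of the step, the forecaster argued that a silicon-oxygen bond should be considerably stronger than a silicon-nitrogen bond. It expected the loss of amide stabilisation to be partly repaid by conjugation in the product. The forecaster concluded that the step should release energy on balance.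

Energies are given in electronic energy at ωB97M-V/def2-TZVP//B3LYP-D3(BJ)/def2-SVP in the gas phase, unless something else is named, and a barrier is counted from the reactant at its lowest located minimum. The calculation arrives for this step at a 16.6 kcal/mol barrier in electronic energy above the reactant at its lowest located minimum at ωB97M-V/def2-TZVP//B3LYP-D3(BJ)/def2-SVP in the gas phase. The blind forecast of 22.0 kcal/mol for the barrier in electronic energy above the reactant at its lowest located minimum at ωB97M-V/def2-TZVP//B3LYP-D3(BJ)/def2-SVP in the gas phase lies 5.4 kcal/mol over the calculated value.

A barrier needs a starting point, and this step has two on offer. The second of them yields a 15.2 kcal/mol barrier in electronic energy above the minimum at the reactant end of the path at ωB97M-V/def2-TZVP//B3LYP-D3(BJ)/def2-SVP in the gas phase.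

Next comes the level of theory. Keeping the structures of the saddle point and of the minima on both sides as B3LYP-D3(BJ)/def2-SVP gave them, the barrier in electronic energy above the reactant at its lowest located minimum in the gas phase is 18.5 kcal/mol at B3LYP-D3(BJ)/def2-SVP, 19.7 kcal/mol at M06-2X/6-311+G(d,p), 16.1 kcal/mol at PBE0-D3(BJ)/def2-TZVP and 16.6 kcal/mol at ωB97M-V/def2-TZVP. Taking the shifts one at a time, in electronic energy in the gas phase, the change from B3LYP-D3(BJ)/def2-SVP to M06-2X/6-311+G(d,p)//B3LYP-D3(BJ)/def2-SVP raises the barrier, counted from the reactant at its lowest located minimum, by 1.2 kcal/mol. In electronic energy in the gas phase, the change from B3LYP-D3(BJ)/def2-SVP to PBE0-D3(BJ)/def2-TZVP//B3LYP-D3(BJ)/def2-SVP lowers the barrier, counted from the reactant at its lowest located minimum, by 2.4 kcal/mol.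

Now to where the step leads. The path ends with a reaction energy in electronic energy between the minima at the two ends of the path at ωB97M-V/def2-TZVP//B3LYP-D3(BJ)/def2-SVP in the gas phase that comes to 2.4 kcal/mol. The calculation adds a reaction energy in electronic energy between the separate, relaxed molecules of the two sides at ωB97M-V/def2-TZVP//B3LYP-D3(BJ)/def2-SVP in the gas phase that comes to 2.6 kcal/mol. The step also shows a reaction energy in electronic energy between the minima at the two ends of the path at B3LYP-D3(BJ)/def2-SVP in the gas phase that comes to 3.8 kcal/mol. The blind forecast of -4.0 kcal/mol for the reaction energy in electronic energy between the separate, relaxed molecules of the two sides at ωB97M-V/def2-TZVP//B3LYP-D3(BJ)/def2-SVP in the gas phase lies 6.6 kcal/mol under the calculated value.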